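`FC(F)[C:7]1=[CH:8][C:10](=[O:2])[C:6](=[O:9])[O:3]1`

O3-C6 and C6-C10 are the two bonds we have to break, and no new bond forms between any of our atoms: `FC(F)[C:7]1=[CH:8][C:10](=[O:2])[C:6](=[O:9])[O:3]1>>FC(F)[C:7]([CH:8]=[C:10]=[O:2])=[O:3].[C-:6]#[O+:9]`. As drawn, from left to right, this step is a loss of carbon monoxide from a furan-2,3-dione to an alpha-oxoketene.

Let us walk round the ring on the board. The ring has five atoms. It runs O3, C7, C8, C10, C6 and back to O3. C7 carries the difluoromethyl group, C8 carries the one ring hydrogen, and C10 and C6 carry the outer oxygens O2 and O9. Cut O3-C6 and C6-C10, and C6 leaves with O9 as carbon monoxide, while the four ring atoms that stay open into a chain. Along that chain the drawing changes too. O3-C7 rises to a double bond. C8-C7 drops to a single bond. C10-C8 rises to a double bond, which gives the ketene end at C10. C6-O9 ends as the triple bond drawn for carbon monoxide.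

All of this passes through a saddle point, and we want a height for it. How high is it? And when we say "the barrier", which number do we mean, given that a saddle point can be quoted in several ways?

We fix our terms. What follows is electronic energy at ωB97M-V/def2-TZVP on geometries from B3LYP-D3(BJ)/def2-SVP in the gas phase wherever nothing else is named, with each barrier counted from the reactant at its lowest located minimum. For this step the calculation gives a 24.6 kcal/mol barrier in electronic energy above the reactant at its lowest located minimum at ωB97M-V/def2-TZVP//B3LYP-D3(BJ)/def2-SVP in the gas phase.

Does that figure stay put when we change the level of theory and nothing else? With the saddle point and the minima on both sides kept as optimised at B3LYP-D3(BJ)/def2-SVP, the barrier in electronic energy above the reactant at its lowest located minimum in the gas phase comes to 23.9 kcal/mol at B3LYP-D3(BJ)/def2-SVP, 27.3 kcal/mol at PBE0-D3(BJ)/def2-TZVP, 25.1 kcal/mol at ωB97X-D/6-311+G(d,p) and 24.6 kcal/mol at ωB97M-V/def2-TZVP.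

We can also write each change as a shift from the level the geometries came from. For one of the other levels, in electronic energy in the gas phase, the change from B3LYP-D3(BJ)/def2-SVP to PBE0-D3(BJ)/def2-TZVP//B3LYP-D3(BJ)/def2-SVP raises the barrier, counted from the reactant at its lowest located minimum, by 3.5 kcal/mol. For another, in electronic energy in the gas phase, the change from B3LYP-D3(BJ)/def2-SVP to ωB97X-D/6-311+G(d,p)//B3LYP-D3(BJ)/def2-SVP raises the barrier, counted from the reactant at its lowest located minimum, by 1.2 kcal/mol.

Where does the step lead? We have an open chain and a departed carbon monoxide on the right of the board. The step shows a 13.5 kcal/mol reaction energy in electronic energy between the minima at the two ends of the path at B3LYP-D3(BJ)/def2-SVP in the gas phase. It also shows a 7.8 kcal/mol reaction energy in electronic energy between the minima at the two ends of the path at ωB97M-V/def2-TZVP//B3LYP-D3(BJ)/def2-SVP in the gas phase.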